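`O=C[C@H]1[C@H](c2ccccc2)[C@@H:2]2[CH:3]=[CH:1][C@H:8]1[C:7](=O)[O:5]2>>O=[C:7]=[O:5].O=C[C@H]1[C@H](c2ccccc2)[CH:2]=[CH:3][CH:1]=[CH:8]1`

`O=C[C@H]1[C@H](Cl)[C@@H:2]2[CH:3]=[CH:1][C@H:8]1[C:7](=O)[O:5]2>>O=[C:7]=[O:5].O=C[C@H]1[C@H](Cl)[CH:2]=[CH:3][CH:1]=[CH:8]1`

One class holds both reactions shown: taken from left to right as drawn, either one is a retro-Diels-Alder loss of carbon dioxide from the bicyclic adduct of a 2-pyrone and an alkene.

One swap between the two structures: the phenyl member carries a phenyl group on a ring carbon where the chloro member carries a chlorine atom. Left-hand side, in each member: one bicyclic lactone. Its six-membered carbon ring runs C2, C3, C1, C8 and then two unlabelled carbons, and a two-atom bridge, C7 and O5, links C8 to C2. C7 also holds the carbonyl oxygen. Of the unlabelled carbons, the one bonded to C8 bears a formyl group and the one bonded to C2 bears the swapped group. Right-hand side, in each member: two molecules, carbon dioxide, built from C7, O5 and that carbonyl oxygen, and a cyclohexadiene, the old six-membered ring with its formyl group. Bookkeeping for both members at once: two bonds are gone, C8-C7 and C2-O5. C8-C1 and C3-C2 each rise to a double bond, O5-C7 rises to a double bond, and C1-C3 drops to a single bond. On both sides the swapped group stands on the ring carbon bonded to C2, next to an atom whose bonds change.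

The same structures, optimised at B3LYP-D3(BJ)/def2-SVP, are used for both kinds of energy, and the harmonic frequencies come from that level; right-hand side less left-hand side, taken between the separate, relaxed molecules of the two sides: that is either member's reaction energy; neither the level nor the medium changes: each number is a reaction energy at B3LYP-D3(BJ)/def2-SVP in the gas phase; lower means more negative or less positive, and a lower member is named only where the two differ by more than 1.0 kcal/mol; each free energy is that of ideal gases at 1 atm and 298.15 K; where one molecule becomes two, vibration is traded for the free motion of a further molecule, and the entropy so gained puts the reaction energy in free energy below the electronic one.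

The reaction energies in electronic energy are -4.3 kcal/mol (the phenyl member) and -5.9 kcal/mol (the chloro member): the chloro member is lower in reaction energy by 1.6 kcal/mol.

In free energy, -19.6 kcal/mol is computed as the reaction energy of the phenyl member, -21.1 kcal/mol as that of the chloro member, so that the chloro member lies 1.5 kcal/mol lower.

The difference, the chloro member's reaction energy less the phenyl member's, is what a formal exchange would cost or give: the chloro member's reaction forwards together with the phenyl member's backwards.

Between electronic energy and free energy the shifts in reaction energy are -15.3 kcal/mol for the phenyl member, -15.2 kcal/mol for the chloro member; the difference was -1.6 kcal/mol and becomes -1.5 kcal/mol: a change of 0.1 kcal/mol.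

From 109 reactions of this class 107 pairs were formed and counted: this change of the kind of energy shifts a reaction energy by 15.3 kcal/mol and the difference within a pair by 0.3 kcal/mol, median sizes; in eight pairs out of ten the difference changes by at most 0.8 kcal/mol; for the 50 pairs that can be ranked in electronic energy, the ranking in free energy is the same in 47, reversed in none and too close to call in 3; this pair is one of the pairs counted for the class.

On a further pair from this class, the difference in electronic energy is kept as the estimate in free energy, with 0.8 kcal/mol either way covering eight cases out of ten; in 47 of the 50 ranked pairs the lower member stays the same; for a single reaction energy the median shift is 15.3 kcal/mol: at least twice a difference's 0.3 kcal/mol; the counts compare one setting with the other and give no verdict on the harmonic treatment.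

The rule, applied to this pair, misses by 0.1 kcal/mol, within the 0.8 kcal/mol allowed; the ranking is the same both times: the chloro member lies lower in electronic energy and in free energy.

How often such an estimate holds was counted on some computed cases of the class; for further cases it may hold less often.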